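How high is the barrier for this step on a bromine-bearing ring, and how far does that number differ from one level of theory to another?

Let us start with the drawing, since everything begins there: `CO[B:3](OC)[C@H:2]1[CH:5]=[CH:7][C:1](Br)=[CH:6]1>>CO[B:3](OC)[C@@H:5]1[CH:2]=[CH:6][C:1](Br)=[CH:7]1`. On the left, the ring has five carbon atoms. C2 is the one ring carbon with four single bonds: it carries a hydrogen, the boron atom B3, and its ring neighbours C5 and C6. B3 in turn carries two methoxy groups. Bromine stands on C1, which is bonded to C6 and C7. C6 is bonded to C1 directly, while C5 reaches C1 through C7. On the right, B3 stands on C5, and C2 keeps its hydrogen.

The step drawn here, read from left to right, is a [1,5]-sigmatropic shift of a boryl group around a cyclopentadiene ring. The two sides of this step are mirror images of one molecule, which a drawing without stereo marks does not show: the step is degenerate.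

Now read the bond changes off the two sides. B3-C2 breaks and B3-C5 forms. C2-C6 rises to a double bond, and so does C7-C1. C5-C7 drops to a single bond, and so does C1-C6.

That leaves three open questions. How high is the saddle point between these two ends? What do other levels give for that barrier on the same structures? And what do they give for the reaction energy?

The saddle point and the minima on both sides were optimised at B3LYP-D3(BJ)/def2-SVP in the gas phase. Every other level here is a single point on those geometries. For the energies, unless something else is named, barriers are counted from the reactant at its lowest located minimum and given in electronic energy, in the gas phase, at B3LYP-D3(BJ)/def2-SVP.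

In the calculation, the step has a barrier of 16.5 kcal/mol in electronic energy above the reactant at its lowest located minimum at B3LYP-D3(BJ)/def2-SVP in the gas phase. Now for the single points on those structures. One of them returns a barrier of 16.4 kcal/mol in electronic energy above the reactant at its lowest located minimum at B3LYP/6-31G(d)//B3LYP-D3(BJ)/def2-SVP in the gas phase. The other returns a barrier of 16.0 kcal/mol in electronic energy above the reactant at its lowest located minimum at ωB97X-D/def2-SVP//B3LYP-D3(BJ)/def2-SVP in the gas phase.

Now the reaction energies, with the levels in the same order. The two ends of the step show a reaction energy that comes to 0.0 kcal/mol in electronic energy between the reactant and the product, each at its lowest located minimum at B3LYP-D3(BJ)/def2-SVP in the gas phase. The next level returns a reaction energy that comes to 0.0 kcal/mol in electronic energy between the reactant and the product, each at its lowest located minimum at B3LYP/6-31G(d)//B3LYP-D3(BJ)/def2-SVP in the gas phase. The remaining level returns a reaction energy that comes to 0.0 kcal/mol in electronic energy between the reactant and the product, each at its lowest located minimum at ωB97X-D/def2-SVP//B3LYP-D3(BJ)/def2-SVP in the gas phase.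

Finally, put each single-point barrier beside the one from the geometry's own level. Taking the levels in the order used above, set against B3LYP-D3(BJ)/def2-SVP, B3LYP/6-31G(d)//B3LYP-D3(BJ)/def2-SVP moves the barrier, counted from the reactant at its lowest located minimum, by 0.1 kcal/mol: the two values count as about the same; both barriers are in electronic energy in the gas phase. For the remaining level, set against B3LYP-D3(BJ)/def2-SVP, ωB97X-D/def2-SVP//B3LYP-D3(BJ)/def2-SVP moves the barrier, counted from the reactant at its lowest located minimum, by 0.5 kcal/mol: the two values count as about the same; both barriers are in electronic energy in the gas phase.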